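`[CH2:8]=[N+:2]=[N-:4].COC[C:1]#[CH:6]>>COC[C:1]1=[CH:6][N:4]=[N:2][CH2:8]1`

`[CH2:8]=[N+:2]=[N-:4].Fc1ccc([C:1]#[CH:6])cc1>>Fc1ccc([C:1]2=[CH:6][N:4]=[N:2][CH2:8]2)cc1`

The pair shown is made of two reactions of a single class: each time, from left to right as drawn, a 1,3-dipolar cycloaddition of a diazo compound to an alkyne.

Both reactions, the methoxymethyl member and the 4-fluorophenyl member, have the same diazo compound on the left-hand side: the methylene carbon C8 is double-bonded to N2, and N2 to the end nitrogen N4, with a positive formal charge on N2 and a negative one on N4. Its partner in each member is a terminal alkyne, with C1 triple-bonded to C6 and a hydrogen on C6. On the right-hand side of each stands one molecule, a ring of five atoms: C1, C6, N4, N2 and C8. Two bonds are new there, C8-C1 and N4-C6. No bond is gone outright. C8-N2 drops to a single bond, the triple bond C1-C6 is a double bond on the right-hand side, and the two formal charges are gone. The one change between the members is the group on C1. In the methoxymethyl member, C1 carries a methylene carbon bonded to the oxygen of a methoxy group; in the 4-fluorophenyl member, C1 carries a benzene ring with fluorine opposite the point of attachment. The group stands directly on C1 on both sides, and C1 is an atom whose bonds change. The methoxy oxygen and the fluorine lie further off.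

Gas phase and electronic energy are common to the four reaction energies; both reaction energies are defined alike: the difference between the separate, relaxed molecules of the two sides, with the left-hand side subtracted; structures are not part of the comparison: reactants and products are those optimised at B3LYP-D3(BJ)/def2-SVP for both levels; reaction energies are ranked with their signs, the more negative being the lower, and not ranked at 1.0 kcal/mol or less apart.

At B3LYP/def2-SVP, -51.3 kcal/mol is computed as the reaction energy of the methoxymethyl member, -49.4 kcal/mol as that of the 4-fluorophenyl member; the methoxymethyl member's reaction energy is the lower of the two, by 1.9 kcal/mol.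

The methoxymethyl member has a reaction energy of -55.6 kcal/mol at B3LYP-D3(BJ)/def2-SVP, the 4-fluorophenyl member one of -54.9 kcal/mol, 0.7 kcal/mol from each other: no lower member is named.

The difference, the 4-fluorophenyl member's reaction energy less the methoxymethyl member's, is what a formal exchange would cost or give: the 4-fluorophenyl member's reaction forwards together with the methoxymethyl member's backwards.

As the level changes, the methoxymethyl member's reaction energy shifts by -4.3 kcal/mol, the 4-fluorophenyl member's by -5.5 kcal/mol: the difference goes from +1.9 kcal/mol to +0.7 kcal/mol, a change of 1.2 kcal/mol.

Within the class (566 counted pairs from 491 reactions), a pair's difference changes by a median of 0.8 kcal/mol, against 6.8 kcal/mol for a reaction energy alone, both as sizes; in eight pairs out of ten the change is 1.6 kcal/mol or less; a lower member can be named at B3LYP/def2-SVP in 415 pairs: at B3LYP-D3(BJ)/def2-SVP the same member is lower in 372, the other in 7, and the call is too close in 36; this pair was itself counted for the class.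

In the case of one more pair from this class, estimate the difference at B3LYP-D3(BJ)/def2-SVP by the one at B3LYP/def2-SVP; eight times out of ten the two lie within 1.6 kcal/mol; the ranking is kept in 372 of 415 ranked pairs; one reaction energy alone shifts by 6.8 kcal/mol in the median, at least double the 0.8 kcal/mol of a difference; the accuracy of either level is not what these counts test.

The rule, applied to this pair, misses by 1.2 kcal/mol, within the 1.6 kcal/mol allowed; and a ranking is possible at B3LYP/def2-SVP (the methoxymethyl member lower) but not at B3LYP-D3(BJ)/def2-SVP.

How often such an estimate holds was counted on some computed cases of the class; for further cases it may hold less often.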